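A: On both sides of this step the same atoms hold the same bonds, and the pyrimidinone core keeps its methyl group, its carbonyl and its benzyl arm with a fluorine on each flank of the attachment point. Here is the molecule: `Cc1c(Cc2c(F)cccc2F)nc([N:5]2[CH2:1][CH2:7][N:4]([c:6]3nccc[cH:2]3)[CH2:3][CH2:8]2)[nH]c1=O`.

B: No bond forms or breaks: this is a piperazine ring passing out of its chair.

A: Then read the ring: it runs C8-C3-N4-C7-C1-N5 and closes from N5 back to C8. C3 and C7 flank N4, C1 and C8 flank N5, and those four carbons carry only hydrogens.

B: N5 bears the pyrimidinone, bonded to the carbon between that ring's nitrogens. N4 bears a pyridine ring through C6, and C6 is also bonded to the pyridine nitrogen and to C2.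

A: Behind both energies and geometries stands OrbMol v2, which is a neural network potential.

B: The drawing leaves the shape open. Where does the ring go from the chair? Does N4 stay pyramidal or go flat on the way? Does the pyridine ring tilt about N4-C6 at the top of the path? And how much energy does the step cost?

A: The ring starts as a chair and finishes as a boat-like form.

B: The opposite chair lies beyond this step and was not calculated.

A: And N4?

B: The total of the bond angles around N4 reads 345° at the transition state, against about 350° in the chair and about 360° in the boat-like form.

A: And the pyridine ring on it?

B: The tilt about N4-C6, counted from flat, measures about 15° at the saddle.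

A: Now the energies. The measure is gas-phase electronic energy, from the first minimum.

B: On its way out of the chair the ring crosses a barrier of 4.6 kcal/mol.

A: The path was traced from a single initial conformer.

B: And the far end of the step?

A: The end minus the start comes to 0.4 kcal/mol, and the two count as level.

B: The potential imitates ωB97M-V with def2-TZVPD.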